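Start with the groups on the reacting atoms, which you can read straight off the drawing: `C[N-:1][N+:5]#[C:8]C(F)(F)F.COC[CH:9]=[CH2:2]>>COC[C@H:9]1[N:1](C)[N:5]=[C:8](C(F)(F)F)[CH2:2]1`. As drawn, from left to right, this step is a 1,3-dipolar cycloaddition of a nitrile imine to an alkene. What do you have on the left? The nitrile imine `C[N-:1][N+:5]#[C:8]C(F)(F)F` contains the chain N1, N5 and C8. N1 carries a methyl group and the formal negative charge, N5 carries the formal positive charge, and C8 carries a trifluoromethyl group. The alkene `[CH2:2]=[CH:9]COC` has a methoxymethyl group on C9, and C2 is its methylene end. And on the right? You have one neutral molecule, `COC[C@@H:9]1[CH2:2][C:8](C(F)(F)F)=[N:5][N:1]1C`, with a five-membered ring of N1, N5, C8, C2 and C9. Which bonds are new? Two: C8-C2 forms and N1-C9 forms, and each joins the two molecules. Which are gone? The drawing shows no link between two atoms breaking outright, but two multiple bonds change: C2-C9 drops to a single bond, and C8-N5, triple on the left, is double on the right. C9 is a stereocentre in the product as drawn. The two levels differ in how the energy is computed, not in the structures: the geometries are those of B3LYP-D3(BJ)/def2-SVP; by reaction energy is meant the difference between the separate, relaxed molecules of the two sides; all energies are electronic energies in the gas phase. The reaction energy of this step is -73.5 kcal/mol at M06-2X/def2-TZVP, -76.8 kcal/mol at ωB97M-V/def2-TZVP: a shift of -3.3 kcal/mol. Within the class, over 323 counted steps, the median shift is -3.4 kcal/mol and eight of ten fall between -4.1 kcal/mol and -2.9 kcal/mol; this step, one of those counted, lies inside that span. With a further step of this class in hand, the estimate of the reaction energy at ωB97M-V/def2-TZVP is the value at M06-2X/def2-TZVP less 3.4 kcal/mol; 0.7 kcal/mol is the margin, as far as that span reaches from the median; what the margin covers is the shift's spread among the counted steps, not the error of either level. This step by the rule: -73.5 kcal/mol less 3.4 kcal/mol comes to -76.9 kcal/mol, where ωB97M-V/def2-TZVP gives -76.8 kcal/mol; the two values lie 0.1 kcal/mol apart, inside the margin.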